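Let's start with what you can read straight off the drawing, and here is the step as drawn: `Cl[B-:7](Cl)([CH2:4][CH:2]=[CH2:5])[N+:3](C1OCCO1)=[CH2:8]>>Cl[B:7](Cl)[N:3](C1OCCO1)[CH2:8][CH2:5][CH:2]=[CH2:4]`. Take the left side first. Boron B7 carries two chlorine atoms and an allyl group, bound through C4. C2 is the middle carbon of that allyl group, and C5 is its free end, joined to C2 by a double bond. B7 is also bound to N3, and N3 is joined to the methylene carbon C8 by a double bond. The remaining group on that nitrogen is a ring of five atoms with two oxygens in it. B7 bears the formal minus charge and N3 the formal plus, and on the right side both charges are gone.

As drawn, from left to right, this step is a transfer of the allyl group from boron to the imine carbon within the adduct of an allylborane with an imine, over a ring of six, giving an aminoborane.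

So what has to change? C5-C8 forms and C4-B7 breaks. C2-C4 rises to a double bond. C5-C2 drops to a single bond, and N3-C8 drops to a single bond as well. B7-N3 is drawn single on both sides. You can trace the loop with your finger: C8, N3, B7, C4, C2, C5, and back to C8.

Before we walk along the path, let's fix the conventions. The setting, unless another is named: electronic energy, B3LYP-D3(BJ)/def2-SVP, the gas phase, with a barrier measured from the minimum at the reactant end of the path. For the bonds, bond orders are Wiberg bond orders in the IAO basis and charges are IAO charges.

Where does the transition state lie? The transition state lies at 36% of the stretch of the path in which the bonds change. At that saddle point C8, N3, B7, C4, C2 and C5 form a ring of six atoms, a chair. Now turn to C5-C8 and C4-B7. 36% into the stretch of the path in which the bonds change, the electronic energy at B3LYP-D3(BJ)/def2-SVP in the gas phase stands at 3.8 kcal/mol above the minimum at the reactant end of the path; C5-C8 is 2.07 Å long (bond order 0.45), C4-B7 is 1.76 Å long (0.69).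

How high is the climb? The calculation gives a 3.8 kcal/mol barrier in electronic energy above the minimum at the reactant end of the path at B3LYP-D3(BJ)/def2-SVP in the gas phase. Beside it stands a 6.2 kcal/mol barrier in electronic energy above the minimum at the reactant end of the path at ωB97M-V/def2-TZVP//B3LYP-D3(BJ)/def2-SVP in the gas phase.

How far have the two bonds come at this saddle point? At the transition state the two forming and breaking bonds stand, on average, at 32% of their change in bond order; under 40% counts as early and over 60% as late, so it is early; the per cent of the stretch measures something else, the place on the way.

Do C5-C8 and C4-B7 change together, or one after the other? Along the path C4-B7 lags behind C5-C8. And where does each of them reach the midpoint of its change? C5-C8 has made half of its change by 40% of the stretch of the path in which the bonds change, and C4-B7 has made half of its change by 59% of that stretch. Along the path the bonds change in one stage.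

Now look at C5-C8 and C4-B7 once more. 98% into the stretch of the path in which the bonds change, the electronic energy at B3LYP-D3(BJ)/def2-SVP in the gas phase stands at 18.2 kcal/mol below the minimum at the reactant end of the path; C5-C8 is 1.56 Å long (bond order 0.96), C4-B7 is 2.56 Å long (0.09). From the point at 98% of that stretch the energy has 5.5 kcal/mol yet to fall to the minimum at the product end of the path. The step as a whole comes to a -23.7 kcal/mol reaction energy in electronic energy between the minima at the two ends of the path at B3LYP-D3(BJ)/def2-SVP in the gas phase.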